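`C[C:6](C)=[C:7]=O.C[C:9]#[CH:5]>>C[C:6]1(C)[C:7](=O)[CH:5]=[C:9]1C`

`C[C:6](C)=[C:7]=O.C[Si](C)(C)[C:9]#[CH:5]>>C[Si](C)(C)[C:9]1=[CH:5][C:7](=O)[C:6]1(C)C`

One class holds both reactions shown: taken from left to right as drawn, either one is a [2+2] cycloaddition of a ketene with an alkyne to a cyclobutenone.

The methyl member and the trimethylsilyl member have the same ketene on the left-hand side, with two methyl groups on C6 and the oxygen on C7, and beside it a terminal alkyne whose triple bond joins C9 to C5, the carbon that carries hydrogen. The right-hand side of each member holds one molecule with a four-membered carbon ring. Two bonds exist there that the left-hand side has not: C6-C9 and C7-C5 form, and the ring runs C6, C7, C5, C9. C6-C7 drops to a single bond, and C5-C9, triple on the left-hand side, is a double bond in the ring; no connection between atoms is gone. The one group that is changed stands on C9: in the methyl member it is a methyl group, in the trimethylsilyl member a trimethylsilyl group, attached through silicon. On the left-hand side the group sits on an end of the triple bond; on the right-hand side it sits on the ring atom that is bonded to C6 and doubly bonded to C5. In both members and on both sides, the atom that bears the group is one whose bonds change.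

The level B3LYP-D3(BJ)/def2-SVP and electronic energy are common to the four reaction energies; one definition serves both members: right-hand side less left-hand side, taken between the separate, relaxed molecules of the two sides; structures are not part of the comparison: reactants and products are the gas-phase ones in both media; reaction energies are ranked with their signs, the more negative being the lower, and not ranked at 1.0 kcal/mol or less apart. Taken in the gas phase, the reaction energy is -46.4 kcal/mol in the methyl member's case and -39.9 kcal/mol in the trimethylsilyl member's; the two differ by 6.5 kcal/mol, with the methyl member the lower. In a conductor-like polarizable continuum model of toluene the reaction energy of the methyl member is -46.5 kcal/mol and that of the trimethylsilyl member -39.8 kcal/mol; the two differ by 6.7 kcal/mol, with the methyl member the lower. The difference, the trimethylsilyl member's reaction energy less the methyl member's, is what a formal exchange would cost or give: the trimethylsilyl member's reaction forwards together with the methyl member's backwards. On going from the gas phase to the conductor-like model of toluene the reaction energy of the methyl member shifts by -0.1 kcal/mol, the one of the trimethylsilyl member by +0.1 kcal/mol; the difference reads +6.5 kcal/mol in the gas phase and +6.7 kcal/mol in the conductor-like model of toluene and so changes by 0.2 kcal/mol. The count for this class covers 63 pairs built from 55 reactions: a reaction energy shifts by 0.5 kcal/mol in the median, a difference by 0.3 kcal/mol (sizes only); eight in ten differences change by 0.9 kcal/mol at most; for the 57 pairs that can be ranked in the gas phase, the ranking in the conductor-like model of toluene is the same in 54, reversed in none and too close to call in 3; that count includes this pair. In the case of one more pair from this class, carry the difference in the gas phase over unchanged; eight times out of ten the difference in the conductor-like model of toluene lies within 0.9 kcal/mol of that; of the 57 ranked pairs the ranking survives in 54; one reaction energy alone shifts by 0.5 kcal/mol in the median, more than the 0.3 kcal/mol of a difference but short of double; what is measured is the change of medium, not the error of the continuum model. For this pair the rule is off by 0.2 kcal/mol, a miss within the 0.9 kcal/mol that covers eight pairs in ten; the ranking is the same both times: the methyl member lies lower in the gas phase and in the conductor-like model of toluene.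

How often such an estimate holds was counted on some computed cases of the class; for further cases it may hold less often.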